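`C[S:6]Cc1ccco1.C1CC1[CH2:7][Cl:5]`

Two molecules stand on the left of the reaction, and each brings one atom to the new bond. In the sulfide, S6 carries a methyl group and a methylene group, and that methylene group is bonded to a five-membered ring of four carbons and one oxygen, at a ring carbon next to the oxygen. In the alkyl halide, C7 is a methylene carbon bonded to Cl5 and to a three-membered carbon ring. As drawn, with the reacting atoms labelled, the step is `C[S:6]Cc1ccco1.C1CC1[CH2:7][Cl:5]>>C[S@+:6](Cc1ccco1)[CH2:7]C1CC1.[Cl-:5]`.

On the right, S6 carries three carbon groups and a formal positive charge, and the three groups all differ. Cl5 stands alone with a formal negative charge. S6-C7 forms and C7-Cl5 breaks. The atom shared by both changes is C7, which keeps its two hydrogens and its bond to the three-membered ring. The methyl group on S6 and the methylene group leading to the five-membered ring stay in place, and neither ring holds a bond that changes. As drawn, from left to right, this step is a bimolecular alkylation of a sulfide by an alkyl halide to a sulfonium salt.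

The path from left to right comes next, and its numbers need their terms. Unless something else is named, an energy here is an electronic energy at B3LYP-D3(BJ)/ma-def2-SVP (with p functions on hydrogen) in a conductor-like polarizable continuum model of acetonitrile, and a barrier is counted from the complex of the two partners; the geometries were optimised in that medium too. Charges are IAO charges and bond orders are Wiberg bond orders in the IAO basis. The path runs in one stage.

Take C7 and its two neighbours in the change, S6 and Cl5. How far is S6 from C7, and how long is C7-Cl5, at the opening of the stretch in which the bonds change? At 4% of the stretch of the path in which the bonds change the electronic energy at B3LYP-D3(BJ)/ma-def2-SVP (with p functions on hydrogen) in a conductor-like polarizable continuum model of acetonitrile is 6.1 kcal/mol above the complex of the two partners, with S6-C7 at 3.10 Å (bond order 0.03), C7-Cl5 at 2.00 Å (0.82).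

Where does the transition state lie? The transition state lies at 48% of the stretch of the path in which the bonds change.

How far have the bond changes come at that saddle point? Judged by how far the bond changes have come at the transition state, 49% on average (under 40% early, over 60% late), the transition state is central; the per cent of the stretch says where it lies on the way, which is another measure.

How high does the transition state stand? The calculation finds a barrier of 15.2 kcal/mol in electronic energy above the complex of the two partners at B3LYP-D3(BJ)/ma-def2-SVP (with p functions on hydrogen) in a conductor-like polarizable continuum model of acetonitrile, and beside it stands a barrier of 24.7 kcal/mol in electronic energy above the complex of the two partners at ωB97M-V/def2-TZVP//B3LYP-D3(BJ)/ma-def2-SVP (with p functions on hydrogen) in a conductor-like polarizable continuum model of acetonitrile.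

How long are S6-C7 and C7-Cl5 toward the product side of the stretch? At 96% of the stretch of the path in which the bonds change the electronic energy at B3LYP-D3(BJ)/ma-def2-SVP (with p functions on hydrogen) in a conductor-like polarizable continuum model of acetonitrile is 3.4 kcal/mol above the complex of the two partners, with S6-C7 at 2.03 Å (bond order 0.84), C7-Cl5 at 3.07 Å (0.03). The point at 96% of that stretch is not the path's end: its energy stands 9.4 kcal/mol above the minimum at the product end of the path. For the step the calculation gives a reaction energy of -6.0 kcal/mol in electronic energy between the minima at the two ends of the path at B3LYP-D3(BJ)/ma-def2-SVP (with p functions on hydrogen) in a conductor-like polarizable continuum model of acetonitrile.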